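Good morning, everyone. We stand at the reactant end of the path, and you start from the drawing: `CC(=O)c1ccc([C:8]2=[CH:7][O:9][C:2]2(C)C)cc1>>CC(=O)c1ccc([C:8]([CH:7]=[O:9])=[C:2](C)C)cc1`. The step drawn here, read from left to right, is a four-electron ring opening of a 2H-oxete.

Take the left-hand structure. What do you see? A four-membered ring with one oxygen and three carbons in it. Its atoms, going round, are C8, C7, O9 and C2. C8 and C7 share the double bond of the ring. C7 carries one hydrogen, C2 carries two methyl groups, and C8 carries a benzene ring with an acetyl group in the para position. The acetyl group is drawn alike on both sides of the arrow.

Now the right-hand structure. Which bond has gone? O9-C2 breaks, and the ring is open. No new bond appears between atoms that were apart. O9-C7 rises to a double bond, and C7 is then an aldehyde carbon. C8-C2 rises to a double bond. C7-C8 drops to a single bond. Check it for yourself on the drawing: C8 still holds the benzene ring, and C2 still holds both methyl groups.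

You need two conventions for the walk along the path. The bond orders are of Wiberg's kind, in the IAO basis. Unless something else is named, an energy here is an electronic energy at B3LYP-D3(BJ)/def2-SVP in the gas phase, and a barrier is counted from the minimum at the reactant end of the path. Along the path the bonds change in one stage.

Keep your eye on O9-C2, the bond drawn as breaking. Where along the stretch does it reach the midpoint of its change? O9-C2 reaches half of its change at 55% of the stretch of the path in which the bonds change. And where does the transition state lie? The transition state comes at 62% of that stretch. Read O9-C2 at that saddle point. At 62% of the stretch of the path in which the bonds change the electronic energy at B3LYP-D3(BJ)/def2-SVP in the gas phase is 23.9 kcal/mol above the minimum at the reactant end of the path, with O9-C2 at 2.09 Å (bond order 0.39).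

How high is the barrier? The calculation arrives at a barrier of 23.9 kcal/mol in electronic energy above the minimum at the reactant end of the path at B3LYP-D3(BJ)/def2-SVP in the gas phase. Beside it stands a barrier of 27.7 kcal/mol in electronic energy above the minimum at the reactant end of the path at ωB97M-V/def2-TZVP//B3LYP-D3(BJ)/def2-SVP in the gas phase. How far has the bond change come at the transition state? Judged by how far the bond change has come at the transition state, 60% (under 40% early, over 60% late), the transition state is central; the per cent of the stretch says where it lies on the way, which is another measure.

Now look at O9-C2 once more, on the far side of the saddle point. At 99% of the stretch of the path in which the bonds change the electronic energy at B3LYP-D3(BJ)/def2-SVP in the gas phase is 17.9 kcal/mol above the minimum at the reactant end of the path, with O9-C2 at 2.37 Å (bond order 0.12). The point at 99% of that stretch is not the path's end: its energy stands 36.0 kcal/mol above the minimum at the product end of the path. The step has a -18.1 kcal/mol reaction energy in electronic energy between the minima at the two ends of the path at B3LYP-D3(BJ)/def2-SVP in the gas phase.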